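On seeing `c12[C@H](CN=CNc1n(cn2)CCCC[C@@](C)([C@@:1]([NH2+:8]CCC)(OCC(F)(F)F)[O-:2])Cc1cc(ccc1)Br)O.c1c[c:11](=[O:3])[nH:4]cc1>>N1=CNc2n(CCCC[C@@](Cc3cc(Br)ccc3)(C)[C@:1]([OH:2])(OCC(F)(F)F)[NH:8]CCC)cnc2[C@@H](O)C1.[OH:3][c:11]1[n:4]cccc1`, the forecaster thought first that two protons should move as one coupled event. What happens here is a proton relay via 2-pyridone that turns a zwitterionic tetrahedral adduct into the neutral one. In the substrate, C1 carries O2 with its formal negative charge, and N8 carries H8 and a formal positive charge. C1 also bears the trifluoroethoxy group and a quaternary carbon with a methyl group, a bromobenzyl group and a four-carbon chain to a fused ring system. These groups are drawn the same on both sides. In the pyridone, N4 carries H4 and C11 carries O3. Two bonds form, O2-H4 and H8-O3, and two break, N8-H8 and N4-H4. In the products N8 is a neutral amine nitrogen, O2 bears the former H4, and the pyridone has become its hydroxypyridine tautomer, with the former H8 on O3 and no hydrogen on N4.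

The forecaster reasoned that separated charge in the gas phase would be very costly. It expected the substrate to lie high in energy. The forecaster judged O2 to be a very strong base. The forecaster thought the trifluoroethoxy group and the adjacent ammonium would temper that basicity somewhat. It judged H4 to be fairly acidic. It expected H8 to be strongly acidic toward O3. The forecaster reasoned that moving one proton alone would create an unfavourable ion pair, so the two transfers would have to be coupled. The forecaster pictured the reactant as a shallow minimum, and it inferred its barrier from that. The forecaster assumed that O2 would pull H4 first, since that transfer should offer the strongest driving force. It expected N4-H4 to be clearly stretched at the transition state. It expected N8-H8 to differ only slightly from its length in the reactant. It reasoned that H8 would complete its transfer only beyond the transition state, once negative charge had built up on O3.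

Behind energies and structures stands the neural network potential OrbMol v2. Throughout, barriers start from the minimum on the reactant side, as gas-phase electronic energy; at the start of the path the molecules form a single complex. This step has a barrier of 5.2 kcal/mol. The blind guess of 2.0 kcal/mol for the barrier lies 3.2 kcal/mol under the calculated value. The same step comes with a reaction energy of -3.5 kcal/mol, from one end of the path to the other, with the products together as one complex. The start is one located arrangement of the partners, in one conformer, which need not be the lowest.

Turning to the bonds that form, H8-O3 in the transition structure, 1.34 Å, is longer than O2-H4, 1.19 Å. The finished bonds show O2-H4 at 0.99 Å at the path's end and an H8-O3 distance of 0.99 Å at the product end of the path. Bond orders are Wiberg's, from GFN2-xTB. The new bonds to oxygen appear as O2-H4 with a bond order of 0.44 at the transition state and H8-O3 with a bond order of 0.30. The bonds that break appear as N8-H8 with a bond order of 0.58 and N4-H4 with a bond order of 0.43. Around C1 the calculation yields C1-O2 with a bond order of 1.14 and C1-N8 with a bond order of 0.84. The carbon-oxygen bond of the pyridone stands as O3-C11 with a bond order of 1.33.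

The proton H8 shows an N8-H8 length of 1.04 Å at the path's start, set beside N8-H8 of length 1.17 Å in the transition state. The guess of 1.10 Å for N8-H8 is 0.07 Å shorter than the calculated value. On the pyridone side, H4 has an N4-H4 distance of 1.04 Å at the path's reactant end, set beside N4-H4 measuring 1.29 Å at the transition state. The forecast of 1.22 Å for N4-H4 is 0.07 Å shorter than the calculated value. The potential was fitted to ωB97M-V in def2-TZVPD. To agree with DFT on similar steps, the energy of the saddle point was lowered by three tenths of a kcal/mol. Electronic energies include no zero-point energy, while a hydrogen moves in this step.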